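`C[c:5]1o[cH:8][c:1](N)[cH:4]1`

Which bonds have to be made and broken among C5, C8, C1 and C4 in `C[c:5]1o[cH:8][c:1](N)[cH:4]1>>C[C@:5]12O[C@H:8]1[C:1](N)=[CH:4]2`? A carbon-carbon bond forms, an aromatic carbon-carbon bond becomes a double bond, two aromatic carbon-carbon bonds become single bonds and two aromatic carbon-oxygen bonds become single bonds: this step and the other members of its class, steps that start from one molecule, taken from a public data set and computed anew, share this pattern of bonds. For the class it counts which bonds change and which of them share an atom, nothing else in the molecule; no member has more than 10 non-hydrogen atoms.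

What is the starting molecule? It is `C[c:5]1[cH:4][c:1](N)[cH:8]o1`, a furan: a five-membered aromatic ring of one oxygen and four carbons, in which the oxygen is bonded to C5 and C8, and C4 links C5 to C1.

What sits at the reacting atoms? C5 carries a methyl group, C1 carries an amino group, and C8 and C4 carry one hydrogen each.

Which change does each labelled bond undergo? C5 and C8, the two ring carbons bonded to the oxygen, become directly joined: C5-C8 forms. C5-C4 drops to a single bond, and C1-C8 drops to a single bond. C1-C4 rises to a double bond.

What is new in `C[C@@:5]12[CH:4]=[C:1](N)[C@@H:8]1O2`? The new C5-C8 bond is shared by two new rings, a three-membered ring of C5, C8 and the oxygen and a four-membered ring of C5, C8, C1 and C4. C5 and C8 are now saturated carbons at the fusion of these rings, C5 with its methyl group and C8 with its hydrogen. The amino group and the remaining hydrogen stand on the two ends of the C1-C4 double bond.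

Electronic energies in the gas phase, barriers from the minimum at the reactant end of the path; both levels on geometries from B3LYP-D3(BJ)/def2-SVP. -2.3 kcal/mol: by so much this step's barrier moves from B3LYP-D3(BJ)/def2-SVP, 92.5 kcal/mol, to ωB97M-V/def2-TZVP, 90.2 kcal/mol. The class's own record, 61 steps computed alike: a median move of -2.3 kcal/mol, eight of ten from -3.2 kcal/mol to -1.2 kcal/mol: this step lies inside that span. The barrier at ωB97M-V/def2-TZVP of a next step computed alike is estimated by its barrier at B3LYP-D3(BJ)/def2-SVP with the class's median added, give or take 1.1 kcal/mol: of the steps counted, eight of ten or more bear that out. If nothing is added, this step's barrier at B3LYP-D3(BJ)/def2-SVP is 2.3 kcal/mol off the one at ωB97M-V/def2-TZVP; adding the median gives 90.2 kcal/mol and leaves 0.0 kcal/mol: within the allowance. The 61 steps counted include this step.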